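Notes to self on the ring closure of `C[c:3]1[cH:7][c:8](O)[n:2][nH]1` to `C[C@]12C=C(O)N1N2`. The forecaster could see the two structures, the list of bonds that change, the level and the medium. It could see no energy, no distance and no bond order from the calculation.

What the drawing says: C3 carries the methyl group, C8 carries the hydroxy group, and C3 and N2 sit across the five-membered ring with the nitrogen that bears hydrogen between them. C3-N2 forms. That gives a three-membered ring of C3, N2 and that nitrogen, fused to a four-membered ring of C3, C7, C8 and N2. C3 ends up with four single bonds.

Now the forecast. The forecaster reasoned that the delocalised five-membered ring would be given up with nothing gained in return. It expected the product to lie very high above the reactant. The forecaster concluded that the transition state should therefore look like the product, with the new bond already compressed toward a normal single bond. On the barrier, the forecaster argued that the whole cost of the reaction would be paid on the way up, and it expected only a small extra climb beyond that.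

Then the calculation. On the shape of the path, the path runs in one stage. At the saddle point the calculation gives a C3-N2 distance of 1.88 Å at the transition state, to be set beside a C3-N2 distance of 1.48 Å at the product end of the path. A convention to note for the next numbers: the bond orders are of Wiberg's kind, in the IAO basis and the charges are IAO charges, at B3LYP-D3(BJ)/def2-SVP. The calculation gives C3-N2 with a bond order of 0.40 at the transition state, and C3-N2 stands at 34% of its change in bond order. Around the ring it gives C3-C7 with a bond order of 1.07, C7-C8 with a bond order of 1.39 and C8-N2 with a bond order of 1.17. For the charges on the two atoms that join, the calculation gives C3 with a charge of 0.08 e at the reactant end of the path and N2 with a charge of -0.32 e. At the saddle point it gives C3 with a charge of 0.35 e at the transition state and N2 with a charge of -0.41 e.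

Energies need their convention too: what follows is electronic energy at ωB97M-V/def2-TZVP on geometries from B3LYP-D3(BJ)/def2-SVP in the gas phase wherever nothing else is named, with each barrier counted from the minimum at the reactant end of the path. The calculation gives a reaction energy of 76.9 kcal/mol in electronic energy between the minima at the two ends of the path at ωB97M-V/def2-TZVP//B3LYP-D3(BJ)/def2-SVP in the gas phase. For the climb it gives a barrier of 94.9 kcal/mol in electronic energy above the minimum at the reactant end of the path at ωB97M-V/def2-TZVP//B3LYP-D3(BJ)/def2-SVP in the gas phase.

Verdicts, item by item. On the distance: the blind forecast of 1.85 Å for C3-N2 at the transition state came out 0.03 Å too short, which counts as a hit. On the place of the saddle point along the path: the blind forecast that the transition state would be late does not hold: this is an early transition state. On the height: the blind forecast of 78.0 kcal/mol for the barrier in electronic energy above the minimum at the reactant end of the path at ωB97M-V/def2-TZVP//B3LYP-D3(BJ)/def2-SVP in the gas phase came out 16.9 kcal/mol too low.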